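`N[C@H:3]1[CH2:8][O:7][C@H:2]1O`

Four atoms, C2, C3, C8 and O7, make up the ring in which the bonds change, and the reaction as drawn is `N[C@H:3]1[CH2:8][O:7][C@H:2]1O>>N/[CH:3]=[CH:2]\O.[O:7]=[CH2:8]`. The bonds that change in this step: a carbon-carbon bond breaks, a carbon-oxygen bond breaks, a carbon-carbon single bond becomes a double bond and a carbon-oxygen single bond becomes a double bond; the members of its class, steps that start from one molecule, drawn from two public data sets and recomputed here, share this pattern. Of a structure only the changing bonds, and which of them have an atom in common, decide on membership; 9 non-hydrogen atoms is the largest member's size. The starting molecule, `N[C@H:3]1[CH2:8][O:7][C@H:2]1O`, is an oxetane, a saturated ring of three carbons and one oxygen. C2 bears the hydroxyl group and one hydrogen and is bonded to the ring oxygen O7. Its ring neighbour C3 bears the amino group and one hydrogen. C8 is the methylene end of the ring, bonded to C3 and to O7. C2 and C3 are both drawn as stereocentres with a defined configuration. The ring is cut at two opposite edges: C3-C8 breaks and C2-O7 breaks, in the same step, and one molecule becomes two. C2-C3 rises to a double bond, and C8-O7 rises to a double bond. The new alkene, `N/[CH:3]=[CH:2]\O`, has the amino group on C3 and the hydroxyl group on C2, drawn on the same side of the double bond, and each of these carbons now bears one hydrogen. The new carbonyl compound, `[O:7]=[CH2:8]`, is formaldehyde, with C8 as its methylene end. The two barriers are taken from the minimum at the reactant end of the path; one level serves throughout, B3LYP-D3(BJ)/def2-SVP in the gas phase, for geometries and harmonic frequencies too; in this class one molecule passes through the saddle point. At absolute zero the vibrations still hold energy, the zero-point energy; its change up to the saddle point corrects the electronic barrier. For this step the calculation gives 60.7 kcal/mol in electronic energy and 57.3 kcal/mol with zero-point energy: its correction is -3.4 kcal/mol. Counted over 90 of the class's steps, the correction has a median of -3.1 kcal/mol; the middle four fifths reach from -4.0 kcal/mol to -2.4 kcal/mol; the step told here lies inside that range. With only the electronic barrier of a further step in hand: take off 3.1 kcal/mol, keep 0.9 kcal/mol as margin; at least four of five counted steps lay inside. The rule's answer for this step is 57.6 kcal/mol, the calculated barrier 57.3 kcal/mol; they part by 0.3 kcal/mol: inside the margin.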